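`[H]/N=N\[C:6](=O)[CH2:1][CH2:9]C`

With C6-H9 to make and C9-H9 and C1-C6 to break in `[H]/N=N\[C:6](=O)[CH2:1][CH2:9]C>>C[CH:9]=[CH2:1].[H]/N=N\[CH:6]=O`, what is the barrier of this step in two kinds of calculation on one set of geometries, where does it stand among its class, and what allowance belongs to a next step of that class? This step is classed by the bonds that change in it: a carbon-hydrogen bond forms, a carbon-carbon bond breaks, a carbon-hydrogen bond breaks and a carbon-carbon single bond becomes a double bond; the other members are steps that start from one molecule, taken from two public data sets and computed anew, that share this pattern. The class takes in which changing bonds share an atom and leaves out all else in a structure; in size the members go up to 10 non-hydrogen atoms. The reactant is a single molecule, a butanoyl group on a diazene. C6 is the carbonyl carbon: it carries a doubly bonded oxygen and a nitrogen of a nitrogen-nitrogen double bond, whose terminal nitrogen bears a hydrogen. C1 is a methylene carbon joined to C6. C9 is a further methylene carbon joined to C1, and it bears a methyl group and two hydrogens, of which H9 is one. C1-C6 breaks and C6-H9 forms, and C9-H9 breaks while C1-C9 rises to a double bond. At the saddle point C1, C6, C9 and H9 form a ring of four reacting atoms. The products are propene, with C1 as its terminal methylene carbon, and formyl diazene, with the former H9 now on C6. Electronic energies in the gas phase, barriers from the minimum at the reactant end of the path; both levels on geometries from B3LYP-D3(BJ)/def2-SVP. This step's barrier reads 73.6 kcal/mol at B3LYP/def2-SVP and 73.3 kcal/mol at B3LYP-D3(BJ)/def2-SVP, a move by -0.3 kcal/mol. Eight of ten of the 309 steps of its class computed alike show a move between -0.6 kcal/mol and +0.3 kcal/mol, with a median of -0.2 kcal/mol: this step lies inside that span. In the median the class hardly moves, by -0.2 kcal/mol: what matters is the allowance; what carries over to a next step computed alike is the barrier at B3LYP/def2-SVP plus the class's median, with an allowance of 0.5 kcal/mol, as an estimate of the barrier at B3LYP-D3(BJ)/def2-SVP: of the steps counted, eight of ten or more bear that out. For this step the sum of 73.6 kcal/mol and the median is 73.4 kcal/mol; the barrier at B3LYP-D3(BJ)/def2-SVP is 73.3 kcal/mol, 0.1 kcal/mol away, within the allowance; without the median the distance is 0.3 kcal/mol. This step is one of the 309 steps counted.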